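Let us start with what hangs on the reacting atoms. We draw the cyclobutyl member with its labels, `C1CC(/[C:6]([CH3:5])=[CH:2]/[CH:7]=[O:9])C1`. C6 is the carbon to look at. It carries the methyl carbon C5, it is joined to C2 by a double bond, and it carries the varied group as its third neighbour. C2 is joined to C7, the aldehyde carbon, and C7 carries O9 through a double bond. H5 is one of the hydrogens on C5.

Now the step itself, as drawn: `C1CC(/[C:6]([CH3:5])=[CH:2]/[CH:7]=[O:9])C1>>C1CC([C:6](=[CH2:5])/[CH:2]=[CH:7]\[OH:9])C1`. H5 leaves C5 and ends up on O9, at the far end of the chain. The H5-C5 bond breaks and the H5-O9 bond forms. One bond breaks and one forms, then, and the rest of the chain answers by shifting its double bonds. C5-C6 rises to a double bond, and C2-C7 rises to a double bond. C6-C2 drops to a single bond, and C7-O9 drops to a single bond. We end at a dienol with a methylene end at C5. All four members share these atoms and these changes.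

What differs is the group on C6. Beside the cyclobutyl member we put the 3-methoxyphenyl member, `COc1cccc(/[C:6]([CH3:5])=[CH:2]/[CH:7]=[O:9])c1`, the isobutyl member, `[CH3:5]/[C:6](=[CH:2]\[CH:7]=[O:9])CC(C)C`, and the 4-nitrophenyl member, `[CH3:5]/[C:6](=[CH:2]\[CH:7]=[O:9])c1ccc([N+](=O)[O-])cc1`. In each of them the group stands directly on C6, next to both C5 and C2. That gives us two pairs on the board. The cyclobutyl group is a four-membered ring of saturated carbons. It joins C6 through one of its ring carbons. The isobutyl group is a saturated chain that joins C6 through a methylene carbon, and the branch point is the next carbon out. The other pair joins C6 through a carbon of a benzene ring. On the 3-methoxyphenyl ring the methoxy group stands meta to that carbon, and on the 4-nitrophenyl ring the nitro group stands para to it.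

What might one make of this from the drawings alone? One would expect the group on C6 to act through how well it stabilizes the transition state. The forecaster reasoned that the hydrogen would go over to oxygen as a proton and that the carbon chain would take on some negative character. It mistakenly held that an aryl ring on C6 should spread that character over itself, though resonance puts such a charge on C5, C2 and O9, not on C6 or a ring there. On that mistaken premise, the forecaster expected that a para nitro group would do this spreading best and that the 4-nitrophenyl member would have the lowest barrier. It thought that the 3-methoxyphenyl member would come next, because its methoxy group would push electron density toward the ring. It reasoned that the two alkyl groups could not delocalize charge at all and that they would rely on simple polarization. The forecaster judged that the cyclobutyl ring could interact a little with the developing pi system at C6. It thought that the branching of the isobutyl chain would add a small penalty close to the methyl group. The forecaster concluded that the isobutyl member would have the highest barrier of the four.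

Now we go to the calculation. The level is ωB97M-V/def2-TZVP//B3LYP-D3(BJ)/def2-SVP in the gas phase and the energies are given in electronic energy, unless something else is named; a barrier is counted from the reactant at its lowest located minimum. Turning to the barriers, the blind forecast that the barriers would rise in the order the 4-nitrophenyl member, the 3-methoxyphenyl member, the cyclobutyl member and the isobutyl member does not hold: in rising order of the barrier in electronic energy above the reactant at its lowest located minimum at ωB97M-V/def2-TZVP//B3LYP-D3(BJ)/def2-SVP in the gas phase: the 3-methoxyphenyl member, 28.3 kcal/mol; the isobutyl member, 29.6 kcal/mol, and the 4-nitrophenyl member, 29.9 kcal/mol, and the cyclobutyl member, 30.2 kcal/mol, about the same. Across the four members, that comes to a range of 1.9 kcal/mol between the lowest and the highest value of the barrier in electronic energy above the reactant at its lowest located minimum at ωB97M-V/def2-TZVP//B3LYP-D3(BJ)/def2-SVP in the gas phase in the series. A second count of the same four barriers spans a range of 1.5 kcal/mol between the lowest and the highest value of the barrier in electronic energy above the reactant at its lowest located minimum at B3LYP-D3(BJ)/def2-SVP in the gas phase in the series.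

Which other quantity should we put beside these barriers? We take one at a time, and the reaction energy comes up on the board next. In rising order of the reaction energy in electronic energy between the separate, relaxed molecules of the two sides at ωB97M-V/def2-TZVP//B3LYP-D3(BJ)/def2-SVP in the gas phase: the 3-methoxyphenyl member, 6.9 kcal/mol, and the 4-nitrophenyl member, 7.4 kcal/mol, about the same; the cyclobutyl member, 9.3 kcal/mol; the isobutyl member, 10.5 kcal/mol.

Then we turn to the moving hydrogen itself and to its distances from the two heavy atoms. The optimised structures have lengths of 1.24 Å for H5-O9 and 1.41 Å for H5-C5 at the transition state of the cyclobutyl member, and lengths of 1.24 Å for H5-O9 and 1.41 Å for H5-C5 at the transition state of the isobutyl member. Next to those we write lengths of 1.24 Å for H5-O9 and 1.40 Å for H5-C5 at the transition state of the 3-methoxyphenyl member, and lengths of 1.24 Å for H5-O9 and 1.40 Å for H5-C5 at the transition state of the 4-nitrophenyl member.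

Distances are one measure, and we want two others. A word on what we mean by them: the charges are IAO charges and the bond orders are of Wiberg's kind, in the IAO basis, at B3LYP-D3(BJ)/def2-SVP. How far has each bond come at the saddle point? We take one member from each pair. H5-O9 stands at 52% of its change in bond order at the transition state of the cyclobutyl member, and H5-C5 stands at 56% of its change in bond order. H5-C5 and H5-O9 are about equally far along at the transition state of the cyclobutyl member. From the aryl pair we take the nitro compound, where H5-O9 stands at 51% of its change in bond order at the transition state of the 4-nitrophenyl member, and H5-C5 stands at 55% of its change in bond order. H5-C5 and H5-O9 are about equally far along at the transition state of the 4-nitrophenyl member.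

The same two members can show us the charges on the three atoms at the centre of the shift. The calculation has H5 with a charge of 0.27 e at the transition state of the cyclobutyl member, C5 with a charge of -0.46 e and O9 with a charge of -0.42 e. Across the board we write H5 with a charge of 0.27 e at the transition state of the 4-nitrophenyl member, C5 with a charge of -0.45 e and O9 with a charge of -0.41 e.

One last question for the whole series: where on the path does the saddle point stand? The transition state is central in all four members.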